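The groups at the reacting atoms are the place to start, and the drawing shows each of them: `C[C@H:4]1[O:7][C:2](=O)[CH2:5][CH:9]=[C:6]1c1ccccc1F>>C/[CH:4]=[C:6](\c1ccccc1F)[CH:9]=[CH2:5].O=[C:2]=[O:7]`. The step drawn here, read from left to right, is a retro-hetero-Diels-Alder loss of carbon dioxide from a 3,6-dihydro-2-pyranone to a diene.

On the left stands one molecule, a six-membered ring ester. Its ring oxygen O7 links the carbonyl carbon C2 to C4, and C4 carries a methyl group and one hydrogen. C4 is also a stereocentre. C2 already holds both oxygens of the carbon dioxide on the right: O7 and the carbonyl oxygen. C5 is a methylene group bonded to C2. The ring's double bond is C9-C6, with one hydrogen on C9 and an ortho-fluorophenyl group on C6.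

On the right stand two molecules, carbon dioxide and an open-chain diene. The four carbons C5, C9, C6 and C4 make up the diene chain, with an unsubstituted methylene end at C5 and a methyl-bearing end at C4. No new bond appears between atoms that were unbonded on the left. Two bonds break, C5-C2 and C4-O7, and the ring is gone. C5-C9 rises to a double bond. C6-C4 rises to a double bond. O7-C2 rises to a double bond. C9-C6 drops to a single bond. C4 is now an alkene carbon, and the drawing places its methyl group on the same side of C6-C4 as the ortho-fluorophenyl group.

The geometries, the harmonic frequencies and the energies all come from one level, B3LYP-D3(BJ)/def2-SVP in the gas phase; the class is one in which one molecule becomes two; both reaction energies are differences between the separate, relaxed molecules of the two sides, product side less reactant side; 298.15 K, every species an ideal gas at 1 atm. This step's reaction energy: 3.9 kcal/mol in electronic energy, -10.8 kcal/mol in free energy; the correction is -14.7 kcal/mol. -12.2 kcal/mol is the entropy term by itself: splitting one molecule into two trades vibration for translation and rotation; the rest of the correction, -2.5 kcal/mol, is zero-point energy and thermal enthalpy. Leaving the class aside and counting all 8,144 computed steps in which one molecule becomes two, none larger than 24 non-hydrogen atoms, the corrections centre on a median of -15.1 kcal/mol, with four in five between -17.1 kcal/mol and -13.3 kcal/mol; without a class to go by, the estimate is the electronic reaction energy less 15.1 kcal/mol, give or take 2.0 kcal/mol. The margin is too narrow for some kinds of splitting, though, which take off about 18 kcal/mol. Counting this class alone, 492 steps give a median correction of -14.5 kcal/mol, four in five between -15.2 kcal/mol and -13.7 kcal/mol; this step's own correction lies inside that range. For a further step of the class: take 14.5 kcal/mol off its electronic reaction energy to obtain the one in free energy; margin 0.8 kcal/mol, that range's farthest reach from its median; the margins told here describe the correction's spread, not the reaction energy's accuracy. This step by the coarser rule: -11.2 kcal/mol, against -10.8 kcal/mol from the calculation, a gap of 0.4 kcal/mol, inside that rule's margin of 2.0 kcal/mol. By the class's rule the estimate is 3.9 kcal/mol less 14.5 kcal/mol, or -10.6 kcal/mol: a gap of 0.2 kcal/mol to the computed -10.8 kcal/mol, inside that rule's margin of 0.8 kcal/mol; here the class's rule comes nearer.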